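The forecaster had before it only the two drawn structures, the list of bonds that change, and the method and medium of the calculation; no energy, no length and no bond order was available to it. The reactant is `O=[CH:5][C:3](=O)/[CH:4]=[CH:7]/O` and the product is `O=[CH:5][C@H:7](O)[CH:4]=[C:3]=O`. Read off these drawings, the formyl carbon C5 is attached to the ketone carbon C3 in the reactant and to the hydroxyl-bearing carbon C7 in the product. C3-C5 breaks and C5-C7 forms. C3-C4 rises to a double bond, which leaves C3 as the central carbon of a ketene, and C7-C4 drops to a single bond, which leaves C7 with four single bonds. The reacting atoms C3, C4, C7 and C5 close a ring of four atoms at the saddle point.

The forecaster reasoned that a shift of a carbon group across three atoms is a step that orbital symmetry disfavours. It reasoned that C5 would therefore have to pass through a four-centre arrangement, partly attached to both C3 and C7. The forecaster thought that the oxygen of the migrating formyl group could take up electron density, so that C5 would carry some anionic character and the three-carbon fragment some cationic character supported by the hydroxyl group. In the forecaster's view this polarisation should ease the climb somewhat, but the step was still expected to be costly. For the geometry, the forecaster expected both partial bonds to be long and of nearly equal length. It reasoned that the product, with a ketene and an aldehyde out of conjugation, should lie above the conjugated reactant, and that this should push the saddle point somewhat toward the product side. The forecaster concluded that the breaking bond should be a little longer than the forming one, and it guessed a central position for the transition state.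

The geometry of the optimised saddle point comes first. For the forming bond the calculation finds C5-C7 measuring 2.19 Å at the transition state, against C5-C7 measuring 1.52 Å at the product end of the path. The blind forecast of 2.08 Å for C5-C7 at the transition state came out 0.11 Å too short, which counts as a hit. The breaking bond starts as C3-C5 measuring 1.54 Å at the reactant end of the path, and the saddle point has C3-C5 measuring 2.02 Å at the transition state. On this second distance, the forecast of 2.12 Å for C3-C5 came out 0.10 Å too long, which counts as a hit. The guess that the breaking bond would be a little longer than the forming one does not hold, however: the forming bond is the longer of the two.

The question of how far the two bonds have come needs a convention: charges are IAO charges and bond orders are Wiberg bond orders in the IAO basis, at B3LYP-D3(BJ)/def2-SVP. The computed structure shows C5-C7 with a bond order of 0.33 at the transition state and C3-C5 with a bond order of 0.38. In terms of progress, on average the two forming and breaking bonds stand at 47% of their change in bond order. As to the position along the path, the blind forecast that the transition state would be central holds: this is a central transition state.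

What remains is the height of the climb. A word on the energies: what follows is electronic energy at M06-2X/def2-TZVP on geometries from B3LYP-D3(BJ)/def2-SVP in the gas phase wherever nothing else is named, with each barrier counted from the minimum at the reactant end of the path. For the migration of the formyl group the calculation gives a barrier of 67.4 kcal/mol in electronic energy above the minimum at the reactant end of the path at M06-2X/def2-TZVP//B3LYP-D3(BJ)/def2-SVP in the gas phase. The blind forecast of 47.0 kcal/mol for the barrier in electronic energy above the minimum at the reactant end of the path at M06-2X/def2-TZVP//B3LYP-D3(BJ)/def2-SVP in the gas phase came out 20.4 kcal/mol too low.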